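I start with the drawing. The first reaction is `Clc1ccc([CH:2]=[N+:9]=[N-:8])cc1.C[C:3]#[C:4]CC#N>>C[C:3]1=[C:4](CC#N)[N:8]=[N:9][C@@H:2]1c1ccc(Cl)cc1`. The carbon C2 carries a 4-chlorophenyl group and one hydrogen. The partner is `C[C:3]#[C:4]CC#N`, with a methyl group on C3 and a cyanomethyl group on C4. That partner stays the same in both reactions. The second diazo compound is `CC[CH:2]=[N+:9]=[N-:8]`, with an ethyl group on C2. I fix the position of the change: it sits directly on an atom that gains a bond. Two bonds form, C2-C3 and N8-C4, and the product ring has five atoms.

What should this swap do? The forecaster reasoned that the barrier would depend on how easily electron density could flow from the dipole into the alkyne. It thought the ethyl group would act as a simple donor with no conjugation to give up. The forecaster argued that the aryl ring would spread the carbanion character in the reactant and would sacrifice part of that conjugation on the way to the transition state. It expected the chlorine to make the dipole a weaker nucleophile as well. The forecaster concluded that the ethyl member would have the lower barrier, and it guessed a figure for the gap.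

Energies now: the level is ωB97M-V/def2-TZVP//B3LYP-D3(BJ)/def2-SVP in the gas phase, the energies are given in electronic energy and a barrier is counted from the separated molecules, unless something else is named. On the direction: the blind forecast that the ethyl member would have the lower barrier holds: the barrier in electronic energy above the separated molecules at ωB97M-V/def2-TZVP//B3LYP-D3(BJ)/def2-SVP in the gas phase for the ethyl member, 14.4 kcal/mol, is lower than that for the 4-chlorophenyl member, 16.3 kcal/mol. The blind forecast of 2.0 kcal/mol for the gap by which the ethyl member would lie below the other, both barriers taken in electronic energy above the separated molecules at ωB97M-V/def2-TZVP//B3LYP-D3(BJ)/def2-SVP in the gas phase, came out 0.1 kcal/mol too large, which counts as a hit. I write down the effect of the swap: the barrier in electronic energy above the separated molecules at ωB97M-V/def2-TZVP//B3LYP-D3(BJ)/def2-SVP in the gas phase of the 4-chlorophenyl member lies 1.9 kcal/mol above that of the ethyl member.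

I turn to the two transition states. Bond orders are Wiberg bond orders in the IAO basis and charges are IAO charges, at B3LYP-D3(BJ)/def2-SVP. My next bond to ask about is C2-C3, the one that starts at the changed carbon. I take the charges on the reacting atoms with it. The two members are about the same in the C2-C3 distance, the charge on C2, the charge on N8, the charge on C3 and the charge on C4, all at the transition state. Where do the two saddle points stand on the path? The transition state is early in both members. I check where the step ends: the reaction energy in electronic energy between the separate, relaxed molecules of the two sides at ωB97M-V/def2-TZVP//B3LYP-D3(BJ)/def2-SVP in the gas phase for the 4-chlorophenyl member, -54.3 kcal/mol, is higher than that for the ethyl member, -60.6 kcal/mol. Next comes the pair of barriers from the geometry calculation: the barrier in electronic energy above the separated molecules at B3LYP-D3(BJ)/def2-SVP in the gas phase for the ethyl member, 11.2 kcal/mol, is lower than that for the 4-chlorophenyl member, 12.8 kcal/mol.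

One new bond remains, the one that closes on C4. N8-C4 at the transition state of the ethyl member, 2.33 Å, is longer than that bond at the transition state of the 4-chlorophenyl member, 2.25 Å. Does the N8-C4 distance go along with the barrier here?

In this pair the lower barrier in electronic energy above the separated molecules at ωB97M-V/def2-TZVP//B3LYP-D3(BJ)/def2-SVP in the gas phase goes with the longer N8-C4 distance at the transition state.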